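`FC(F)(F)[C:5]([CH:6]=[CH2:9])=[CH2:3].C[N:1]=[O:2]>>C[N:1]1[CH2:9][CH:6]=[C:5](C(F)(F)F)[CH2:3][O:2]1`

`C[C:5]([CH:6]=[CH2:9])=[CH2:3].C[N:1]=[O:2]>>C[C:5]1=[CH:6][CH2:9][N:1](C)[O:2][CH2:3]1`

One class holds both reactions shown: taken from left to right as drawn, either one is a hetero-Diels-Alder reaction of a diene with a heterodienophile.

Both reactions have the same partner on the left-hand side: a molecule in which N1 carries a methyl group and is double-bonded to O2. The other left-hand molecule is in both cases built on a chain of four carbons in the order C3, C5, C6, C9, with double bonds between C3 and C5 and between C6 and C9. Each right-hand side is a single molecule, a six-membered ring running N1, C9, C6, C5, C3, O2. This ring has two single bonds that the left-hand side lacks, C9-N1 and C3-O2. C5-C3, C9-C6 and N1-O2 each drop to a single bond, and C6-C5 rises to a double bond. The two reactions differ in one group on C5: the trifluoromethyl member carries a trifluoromethyl group there, the methyl member a methyl group. On the left-hand side, C5 is an inner carbon of the chain; on the right-hand side, it is a ring carbon of the double bond. On both sides the group sits directly on C5, an atom whose bonds change. C5 stands next to C3, which takes the new bond to O2, and two bonds away from C9, which takes the new bond to N1.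

For both members the reaction energy is taken between the separate, relaxed molecules of the two sides, right-hand side less left-hand side; two reaction energies within 1.0 kcal/mol of each other are too close to call; otherwise the more negative one is named as the lower; the structures of reactants and products were optimised once, at B3LYP-D3(BJ)/def2-SVP, and their harmonic frequencies come from that level too; what is compared throughout is the reaction energy at B3LYP-D3(BJ)/def2-SVP in the gas phase; in the free energies the temperature is 298.15 K and each molecule is an ideal gas at 1 atm; both reactions join two molecules into one; the entropy lost with the free motion of two molecules enters only the free energy, with a plus sign.

The trifluoromethyl member has a reaction energy of -39.2 kcal/mol in electronic energy, the methyl member one of -37.2 kcal/mol: the trifluoromethyl member is lower in reaction energy by 2.0 kcal/mol.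

In free energy, -20.4 kcal/mol is computed as the reaction energy of the trifluoromethyl member, -18.5 kcal/mol as that of the methyl member: the trifluoromethyl member is lower in reaction energy by 1.9 kcal/mol.

Run the methyl member's reaction forwards and the trifluoromethyl member's backwards, on paper: the energy of that exchange is the methyl member's reaction energy less the trifluoromethyl member's.

From electronic energy to free energy, +18.8 kcal/mol is the shift of the trifluoromethyl member's reaction energy and +18.7 kcal/mol that of the methyl member's; the difference reads +2.0 kcal/mol in electronic energy and +1.9 kcal/mol in free energy and so changes by 0.1 kcal/mol.

For this class the count runs over 479 pairs, which draw on 470 reactions: the median sizes are 18.9 kcal/mol for the shift of a reaction energy and 0.3 kcal/mol for the change of a difference; in eight pairs out of ten the change stays at 0.7 kcal/mol or less; ranking is possible in electronic energy for 337 pairs: in free energy the ranking comes out the same in 317, opposite in none, too close to call in 20; this pair is part of that count.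

On a further pair from this class, take the difference in free energy to be its value in electronic energy: within 0.7 kcal/mol of that value eight times out of ten; the lower member stays the lower in 317 of 337 pairs that can be ranked; single reaction energies are shifted at least twice as much, 18.9 kcal/mol against 0.3 kcal/mol in the median; the 0.7 kcal/mol reflects how the differences scatter, not how accurate the harmonic treatment is.

In this pair the difference changes by 0.1 kcal/mol, within the rule's 0.7 kcal/mol; the trifluoromethyl member stays the lower member, in electronic energy and in free energy.

How often such an estimate holds was counted on some computed cases of the class; for further cases it may hold less often.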